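Two bonds have to form and two have to break in `C[CH2:4][OH:3].COC[C:9](c1ccc(Cl)cc1)=[O:6]>>C[CH:4]=[O:3].COC[C@H:9](c1ccc(Cl)cc1)[OH:6]`: H4-C9 and H3-O6 form, H4-C4 and O3-H3 break. As drawn, from left to right, this step is an uncatalysed transfer of two hydrogens from an alcohol to a carbonyl group. What can be read off the drawing alone? H4 passes from C4 of the alcohol `C[CH2:4][OH:3]` to C9 of the carbonyl compound `COC[C:9](=[O:6])c1ccc(Cl)cc1`, and H3 passes from O3 to O6. C4-O3 rises to a double bond and C9-O6 drops to a single bond. C9 also carries a chlorophenyl ring and a methoxymethyl group. The products are `CC=O` and `COC[C@@H](O)c1ccc(Cl)cc1`.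

A barrier for this step is always a barrier at some level. The first thing to ask is which level found the structures. The saddle point and the minima on both sides were optimised at B3LYP-D3(BJ)/def2-SVP, and every other level here is a single point on those geometries. How high is the barrier at the geometry's own level, what do the other levels give on the same structures, and how large is each shift between them?

The setting, unless another is named: electronic energy, B3LYP-D3(BJ)/def2-SVP, the gas phase, with a barrier measured from the separated molecules. The reference figure is a 21.6 kcal/mol barrier above the separated molecules, in electronic energy at B3LYP-D3(BJ)/def2-SVP in the gas phase. Which level comes next? One level has a name that shares its stem with the geometry's own. That single point gives a 30.8 kcal/mol barrier above the separated molecules, in electronic energy at B3LYP/6-31G(d)//B3LYP-D3(BJ)/def2-SVP in the gas phase. Two further levels remain, both with the same basis set in their names. The first of them returns a 28.9 kcal/mol barrier above the separated molecules, in electronic energy at M06-2X/6-311+G(d,p)//B3LYP-D3(BJ)/def2-SVP in the gas phase. The second returns a 29.2 kcal/mol barrier above the separated molecules, in electronic energy at ωB97X-D/6-311+G(d,p)//B3LYP-D3(BJ)/def2-SVP in the gas phase.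

Does the energy between the two sides of the step also depend on the level? The geometry's own level gives a reaction energy of 3.0 kcal/mol between the separate, relaxed molecules of the two sides, in electronic energy at B3LYP-D3(BJ)/def2-SVP in the gas phase. Then comes a reaction energy of 3.5 kcal/mol between the separate, relaxed molecules of the two sides, in electronic energy at B3LYP/6-31G(d)//B3LYP-D3(BJ)/def2-SVP in the gas phase. Next stands a reaction energy of 1.8 kcal/mol between the separate, relaxed molecules of the two sides, in electronic energy at M06-2X/6-311+G(d,p)//B3LYP-D3(BJ)/def2-SVP in the gas phase. The remaining level gives a reaction energy of 2.2 kcal/mol between the separate, relaxed molecules of the two sides, in electronic energy at ωB97X-D/6-311+G(d,p)//B3LYP-D3(BJ)/def2-SVP in the gas phase.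

How large is the shift in the barrier from the geometry's own level to each of the others, taken in the same order? Going from B3LYP-D3(BJ)/def2-SVP to B3LYP/6-31G(d)//B3LYP-D3(BJ)/def2-SVP, in electronic energy in the gas phase, raises the barrier, counted from the separated molecules, by 9.2 kcal/mol. Next, going from B3LYP-D3(BJ)/def2-SVP to M06-2X/6-311+G(d,p)//B3LYP-D3(BJ)/def2-SVP, in electronic energy in the gas phase, raises the barrier, counted from the separated molecules, by 7.3 kcal/mol. Finally, going from B3LYP-D3(BJ)/def2-SVP to ωB97X-D/6-311+G(d,p)//B3LYP-D3(BJ)/def2-SVP, in electronic energy in the gas phase, raises the barrier, counted from the separated molecules, by 7.6 kcal/mol.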